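What does this molecule turn into, and which atoms change partners along the way?

We begin with the groups on the reacting atoms in this drawing: `Fc1ccccc1S[C:3]([O:5][CH2:2][CH:6]=[CH2:4])=[S:1]>>Fc1ccccc1S[C:3](=[O:5])[S:1][CH2:4][CH:6]=[CH2:2]`.

The step drawn here, read from left to right, is a [3,3] rearrangement of an O-allylic thiono compound to the S-allylic thiolo compound, drawn as one step.

In the left-hand molecule, the central carbon C3 carries three groups: the doubly bonded sulfur S1, the singly bonded oxygen O5, and a second sulfur bonded to a benzene ring. That ring has a fluorine on the carbon next to the one bearing the sulfur. O5 carries an allyl chain, starting at the methylene carbon C2. From C2 the chain continues to the CH carbon C6, and C6 is doubly bonded to the end methylene carbon C4.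

The right-hand molecule has O5 doubly bonded to C3, and C3 also carries two singly bonded sulfurs. One is S1, which now bears the allyl chain through C4. The other is still the sulfur with the fluorinated ring. In this chain, C2 is the end methylene carbon.

Two bonds are at stake: S1-C4 forms, and O5-C2 breaks. Around the same atoms, C3-O5 rises to a double bond and S1-C3 drops to a single bond. In the chain, C2-C6 rises to a double bond and C6-C4 drops to a single bond.

Reaction energies are differences between the reactant and the product, each at its lowest located minimum; only the level of the energy changes: the geometries are those of B3LYP-D3(BJ)/def2-SVP; electronic energies in the gas phase are used throughout.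

At M06-2X/def2-TZVP this step's reaction energy is -13.3 kcal/mol; at ωB97M-V/def2-TZVP it is -14.7 kcal/mol; the shift is -1.4 kcal/mol.

Among the 344 steps counted for this class, the shift has a median of -1.4 kcal/mol, eight of ten from -1.8 kcal/mol to -1.1 kcal/mol; this step, one of those counted, lies inside that span.

For a further step of this class, the class's rule gives its reaction energy at ωB97M-V/def2-TZVP as the one at M06-2X/def2-TZVP less 1.4 kcal/mol; the margin is 0.4 kcal/mol, as far as that span reaches from the median; that margin is on the change of level alone.

Worked on this step, -13.3 kcal/mol less 1.4 kcal/mol makes -14.7 kcal/mol: the value at ωB97M-V/def2-TZVP, to the tenth.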